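Here are the bonds we have to make and break, in `C[CH2:8][S:4][S@@:6](c1ccc(Br)cc1)=[O:9]>>C[CH:8]=[S:4].Brc1ccc([S:6][OH:9])cc1`: H8-O9 forms, H8-C8 breaks and S4-S6 breaks. Let us read the left side slowly. C8 carries the methyl group and H8, and it is bonded to S4. S4 is bonded to S6, and S6 carries O9 and the bromophenyl ring. The right side holds two molecules. In one, C8-S4 rises to a double bond. In the other, the former H8 is bonded to O9, S6-O9 drops to a single bond, and S6 stays with O9 and the ring.

The step drawn here, read from left to right, is a syn elimination of a thiosulfinate over five centres, giving a thiocarbonyl compound and a sulfenic acid.

We have one set of structures to work with. The saddle point and the minima on both sides are optimised at B3LYP-D3(BJ)/def2-SVP in the gas phase, and every other level on our board is a single point on those geometries. What is open? How high is the barrier for this step, what is the energy between the two sides, and how far do these numbers differ from level to level?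

For the energies, here the level is B3LYP-D3(BJ)/def2-SVP in the gas phase, energies are told in electronic energy and a barrier is measured from the reactant at its lowest located minimum, save where something else is named. The first entry on the board is a barrier of 17.7 kcal/mol above the reactant at its lowest located minimum, in electronic energy at B3LYP-D3(BJ)/def2-SVP in the gas phase. Beside it we write a reaction energy of 15.4 kcal/mol between the separate, relaxed molecules of the two sides, in electronic energy at B3LYP-D3(BJ)/def2-SVP in the gas phase.

Now we take the dispersion term away and keep the basis set. That line of the board carries a barrier of 16.3 kcal/mol above the reactant at its lowest located minimum, in electronic energy at B3LYP/def2-SVP//B3LYP-D3(BJ)/def2-SVP in the gas phase. On the same line we enter a reaction energy of 6.8 kcal/mol between the separate, relaxed molecules of the two sides, in electronic energy at B3LYP/def2-SVP//B3LYP-D3(BJ)/def2-SVP in the gas phase. For the dispersion term itself, at B3LYP-D3(BJ)/def2-SVP, in electronic energy, the D3(BJ) dispersion term raises the barrier, counted from the reactant at its lowest located minimum, by 1.4 kcal/mol.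

Next we put the dispersion term back and change the basis set alone. This line opens with a barrier of 21.9 kcal/mol above the reactant at its lowest located minimum, in electronic energy at B3LYP-D3(BJ)/6-31G(d)//B3LYP-D3(BJ)/def2-SVP in the gas phase. Its second entry is a reaction energy of 18.4 kcal/mol between the separate, relaxed molecules of the two sides, in electronic energy at B3LYP-D3(BJ)/6-31G(d)//B3LYP-D3(BJ)/def2-SVP in the gas phase. Set against B3LYP-D3(BJ)/def2-SVP, B3LYP-D3(BJ)/6-31G(d)//B3LYP-D3(BJ)/def2-SVP raises the barrier, counted from the reactant at its lowest located minimum, by 4.2 kcal/mol; both barriers are in electronic energy in the gas phase.

The last line of the board takes a different functional and a different basis set at once. Here we enter a barrier of 29.9 kcal/mol above the reactant at its lowest located minimum, in electronic energy at ωB97X-D/def2-TZVP//B3LYP-D3(BJ)/def2-SVP in the gas phase. With it goes a reaction energy of 21.2 kcal/mol between the separate, relaxed molecules of the two sides, in electronic energy at ωB97X-D/def2-TZVP//B3LYP-D3(BJ)/def2-SVP in the gas phase. Set against B3LYP-D3(BJ)/def2-SVP, ωB97X-D/def2-TZVP//B3LYP-D3(BJ)/def2-SVP raises the barrier, counted from the reactant at its lowest located minimum, by 12.2 kcal/mol; both barriers are in electronic energy in the gas phase.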